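`CO[C:2](OC)=[C:3]=O.C[C:5]#[CH:9]>>CO[C:2]1(OC)[C:3](=O)[C:5](C)=[CH:9]1`

`CC(=O)OC[C:2](COC(C)=O)=[C:3]=O.C[C:5]#[CH:9]>>CC(=O)OC[C:2]1(COC(C)=O)[C:3](=O)[C:5](C)=[CH:9]1`

The two reactions drawn here belong to one class: read from left to right, each is a [2+2] cycloaddition of a ketene with an alkyne to a cyclobutenone.

Swap the two methoxy groups on C2 of the ketene for two acetoxymethyl groups and you go from the methoxy member to the acetoxymethyl member; nothing else in the drawing changes. In the methoxy member, the oxygen of each group is bonded straight to C2 and carries a methyl. In the acetoxymethyl member, a methylene carbon of each group is bonded to C2, and that methylene carries the oxygen of an acetate ester. Either way, the changed groups stand on C2, an atom that gains a bond in the reaction, and next to C3, the central ketene carbon, which bears the oxygen. The partner is propyne in both members, with the methyl on C5 and a hydrogen on the end carbon, C9.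

The same two bonds form in both members. C2-C9 joins the outer ketene carbon to the hydrogen-bearing end of the alkyne, and C3-C5 joins the central ketene carbon to the methyl-bearing alkyne carbon. No bond breaks outright: C2-C3 drops to a single bond and C5-C9 drops to a double bond. C3 ends up as a ketone carbon. The product of the methoxy member is a cyclobutenone with two methoxy groups on its saturated ring carbon, and that of the acetoxymethyl member is one with two acetoxymethyl groups there.

One set of geometries, from B3LYP-D3(BJ)/def2-SVP, serves both levels; at 1.0 kcal/mol or less a gap counts as too close to call; the numbers compared are electronic energies in the gas phase; for either member a barrier is the height above the separated molecules.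

The barriers at B3LYP-D3(BJ)/def2-SVP are 9.5 kcal/mol for the methoxy member and 21.1 kcal/mol for the acetoxymethyl member: the methoxy member has the lower one, by 11.6 kcal/mol.

At B3LYP-D3(BJ)/def2-TZVP, the methoxy member has a barrier of 12.5 kcal/mol and the acetoxymethyl member one of 25.1 kcal/mol; the gap is 12.6 kcal/mol, and the lower barrier is the methoxy member's.

From B3LYP-D3(BJ)/def2-SVP to B3LYP-D3(BJ)/def2-TZVP the methoxy member's barrier moves by +3.0 kcal/mol and the acetoxymethyl member's by +4.0 kcal/mol: the gap (the acetoxymethyl member's barrier less the methoxy member's) goes from +11.6 kcal/mol to +12.6 kcal/mol and so moves by 1.0 kcal/mol.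

Among 60 counted pairs that 53 reactions of the class form, a barrier's move has a median size of 2.9 kcal/mol, a gap's move one of 0.8 kcal/mol, and eight of ten gaps move by no more than 1.3 kcal/mol; 50 of the pairs have a gap that is called at B3LYP-D3(BJ)/def2-SVP: at B3LYP-D3(BJ)/def2-TZVP the order is kept in 46 of these, turned round in none and too close to call in 4; this pair is one of those counted.

Where a further pair of the class comes in, what the gap is at B3LYP-D3(BJ)/def2-SVP serves as the estimate at B3LYP-D3(BJ)/def2-TZVP, and 1.3 kcal/mol is what eight of ten keep within; a barrier by itself moves by 2.9 kcal/mol in the median, at least twice as far as a gap (0.8 kcal/mol); these numbers leave aside how near either level comes to the truth.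

For this pair the gap's move is 1.0 kcal/mol: within the 1.3 kcal/mol of eight in ten; the order of the two holds, with the methoxy member the lower at B3LYP-D3(BJ)/def2-SVP as at B3LYP-D3(BJ)/def2-TZVP.

How often such an estimate holds was counted on some computed cases of the class; for further cases it may hold less often.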